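`C[C:5]([CH3:2])=[C:9](C)[C:3](C1CCC1)=[O:4]`

Trust only what is drawn. C5 bears two methyl groups, and C2 of one of them holds H2. C5 is double-bonded to C9, which carries a methyl group of its own and is joined to the carbonyl carbon C3. C3 bears a cyclobutyl group and the oxygen O4. Drawn in full, the step is `C[C:5]([CH3:2])=[C:9](C)[C:3](C1CCC1)=[O:4]>>C[C:5](=[CH2:2])/[C:9](C)=[C:3](/C1CCC1)[OH:4]`. As drawn, from left to right, this step is a [1,5] sigmatropic shift of hydrogen from a methyl group, cis to the carbonyl group, to the oxygen of an enone or enal, giving a dienol.

The drawing demands this much: the H2-O4 bond forms and the H2-C2 bond breaks. C2-C5 rises to a double bond and so does C9-C3, while C5-C9 and C3-O4 each drop to a single bond.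

The forecaster reasoned that H2 would cross the conjugated chain in a single concerted shift, so the path should run in one stage with no intermediate. The forecaster argued that a ketone should be more stable than its enol, and that the conjugation of the dienol would fail to repay the lost carbonyl pi bond. It reasoned that such an uphill step should have a late transition state, with H2-C2 largely broken while H2-O4 would still be completing. The forecaster expected the stretching of H2-C2 to lead and H2-O4 to lag. A hydrogen shift within one molecule should also carry a barrier well above those of typical bimolecular proton transfers.

Now the calculation: the level is B3LYP-D3(BJ)/def2-SVP in the gas phase, the energies are given in electronic energy and a barrier is counted from the minimum at the reactant end of the path, unless something else is named. By bond order is meant the Wiberg bond order in the IAO basis.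

Where does H2 stand between C2 and O4? Once 5% of the stretch of the path in which the bonds change lies behind, the electronic energy at B3LYP-D3(BJ)/def2-SVP in the gas phase has come to 9.0 kcal/mol above the minimum at the reactant end of the path; H2-O4 measures 1.81 Å (bond order 0.05), H2-C2 measures 1.10 Å (0.88).

Where on this stretch does the transition state lie? 44% of the stretch of the path in which the bonds change lies before the transition state. And what do H2-O4 and H2-C2 look like there? Once 44% of the stretch of the path in which the bonds change lies behind, the electronic energy at B3LYP-D3(BJ)/def2-SVP in the gas phase has come to 26.4 kcal/mol above the minimum at the reactant end of the path; H2-O4 measures 1.23 Å (bond order 0.43), H2-C2 measures 1.39 Å (0.43). Do these two bonds stand level at that point? At the transition state, H2-C2 and H2-O4 are about equally far along. The blind forecast that the transition state would be late does not hold: early or late is judged here by the bond orders: on average the two forming and breaking bonds have come 55% of their way at the transition state (early under 40%, late over 60%), which makes it central; the place on the way, in per cent of the stretch, is a second measure.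

How high is the climb? The calculation reaches a 29.2 kcal/mol barrier above the minimum at the reactant end of the path, in electronic energy at ωB97M-V/def2-TZVP//B3LYP-D3(BJ)/def2-SVP in the gas phase. Beside it stands a 26.4 kcal/mol barrier above the minimum at the reactant end of the path, in electronic energy at B3LYP-D3(BJ)/def2-SVP in the gas phase. The blind forecast of 43.0 kcal/mol for the barrier in electronic energy above the minimum at the reactant end of the path at B3LYP-D3(BJ)/def2-SVP in the gas phase proved 16.6 kcal/mol too high.

Do H2-C2 and H2-O4 change together or one after the other? H2-C2 reaches half of its change at 41% of the stretch of the path in which the bonds change, and H2-O4 reaches half of its change at 43% of that stretch. The blind forecast that H2-C2 would change before H2-O4 along the path stays open: the calculation does not settle it. As to the shape of the path, the forecast that the path would run in one stage holds: along the path the bonds change in one stage.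

What has become of H2-O4 and H2-C2 further along? Once 73% of the stretch of the path in which the bonds change lies behind, the electronic energy at B3LYP-D3(BJ)/def2-SVP in the gas phase has come to 18.7 kcal/mol above the minimum at the reactant end of the path; H2-O4 measures 1.00 Å (bond order 0.71), H2-C2 measures 1.71 Å (0.12).

From the point at 73% of that stretch the energy has 8.1 kcal/mol yet to fall to the minimum at the product end of the path. The calculation finds a reaction energy of 10.6 kcal/mol between the minima at the two ends of the path, in electronic energy at B3LYP-D3(BJ)/def2-SVP in the gas phase.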